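`N#Cc1cccc([CH2:10]/[CH:11]=[CH:3]\[CH:7]=[CH:5]/[CH:2]=[CH2:9])c1`

Exam question: H10-C9 forms and H10-C10 breaks in `N#Cc1cccc([CH2:10]/[CH:11]=[CH:3]\[CH:7]=[CH:5]/[CH:2]=[CH2:9])c1>>N#Cc1cccc(/[CH:10]=[CH:11]/[CH:3]=[CH:7]\[CH:5]=[CH:2]/[CH3:9])c1`; which other bonds change, what sits at the reacting atoms, and what is the barrier of this step?

As drawn, from left to right, this step is a [1,7]-sigmatropic hydrogen shift.

The reactant is an open chain of seven carbons, C10, C11, C3, C7, C5, C2 and C9, tied at C10 to a benzene ring. That ring carries a cyano group meta to the chain. C10 is a methylene carbon: it bears the ring, C11, H10 and one further hydrogen. C9 is the opposite end of the chain, a terminal methylene carbon with two hydrogens of its own, doubly bonded to C2. Between these two ends stand three conjugated double bonds, C11-C3, C7-C5 and C2-C9, and the inner two, C11-C3 and C7-C5, are drawn cis.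

H10 is the one atom that changes its partner, passing from C10 to C9. No carbon-carbon bond forms or breaks; the bond orders along the chain alternate the other way. C10-C11 rises to a double bond, C11-C3 drops to a single bond, C3-C7 rises to a double bond, C7-C5 drops to a single bond, C5-C2 rises to a double bond, and C2-C9 drops to a single bond. No bond of the cyano group or of the benzene ring stands among those that change.

New in the product is a methyl group at C9, which now bears the former H10. C10 now bears the benzene ring, one hydrogen and a double bond to C11, drawn trans, while C3-C7 and C5-C2 are drawn cis.

Gas phase, electronic energies, barriers from the reactant at its lowest located minimum; the geometries come from B3LYP-D3(BJ)/def2-SVP.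

Between M06-2X/def2-TZVP and ωB97M-V/def2-TZVP this step's barrier moves by +1.6 kcal/mol: from 23.6 kcal/mol to 25.2 kcal/mol.

Among the 151 steps of its class computed alike the median move is +1.4 kcal/mol; between +1.0 kcal/mol and +1.9 kcal/mol lie eight of ten: this step lies inside that span.

The barrier at M06-2X/def2-TZVP with the class's median added came within 0.5 kcal/mol of the barrier at ωB97M-V/def2-TZVP in eight of ten or more of these steps: allow for as much on a next step of the class.

This step's own sum, 25.0 kcal/mol, misses its barrier at ωB97M-V/def2-TZVP by 0.2 kcal/mol: within the allowance.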